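`C[N+:6]([B-:5](F)(F)[CH2:2][C:8](C(F)F)=[CH2:1])=[CH2:4]`

C1-C4 has to be made and C2-B5 has to be broken in the step `C[N+:6]([B-:5](F)(F)[CH2:2][C:8](C(F)F)=[CH2:1])=[CH2:4]>>C[N:6]([B:5](F)F)[CH2:4][CH2:1][C:8](C(F)F)=[CH2:2]`. As drawn, from left to right, this step is a transfer of the allyl group from boron to the imine carbon within the adduct of an allylborane with an imine, over a ring of six, giving an aminoborane.

In the reactant, B5 carries two fluorine atoms, the methylene carbon C2 and the nitrogen N6. N6 carries a methyl group and a double bond to the methylene carbon C4. It bears the formal positive charge, and B5 bears the formal negative charge. C2 is joined to C8, which holds the difluoromethyl group and a double bond to the methylene carbon C1. The new bond therefore links the ends of two different double bonds: C1 on the carbon side and C4 on the nitrogen side. Counting along the chain from C1 through C8, C2, B5 and N6 to C4 gives six atoms, so joining C1 to C4 closes a ring of six.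

In the drawn product, C1-C8 drops to a single bond, C8-C2 rises to a double bond and N6-C4 drops to a single bond. C4 stands between N6 and C1, C8 still holds the difluoromethyl group, and C2 is a methylene end. B5 remains attached to N6 and to its two fluorine atoms, and neither of these two atoms bears a formal charge.

Unless the sentence names something else, read every energy as electronic energy at B3LYP-D3(BJ)/def2-SVP in the gas phase and every barrier as measured from the minimum at the reactant end of the path. Bond orders are Wiberg bond orders in the IAO basis. The path runs in one stage.

The atoms to watch along the path are C1 and C4, which have to meet, and C2 and B5, which have to part. 25% of the way along the stretch of the path in which the bonds change, the electronic energy at B3LYP-D3(BJ)/def2-SVP in the gas phase lies 10.3 kcal/mol above the minimum at the reactant end of the path; C1-C4 measures 2.45 Å (bond order 0.14), C2-B5 measures 1.72 Å (0.75).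

Where does the transition state lie? The transition state lies at 48% of the stretch of the path in which the bonds change. How far have the bond changes come there? Judged by how far the bond changes have come at the transition state, 42% on average (under 40% early, over 60% late), the transition state is central; the per cent of the stretch says where it lies on the way, which is another measure. In the calculation, the ring of the reacting atoms has the shape of a boat at this saddle point.

How high is the barrier? The calculation gives a barrier that comes to 15.0 kcal/mol above the minimum at the reactant end of the path, in electronic energy at B3LYP-D3(BJ)/def2-SVP in the gas phase, and beside it stands a barrier that comes to 20.4 kcal/mol above the minimum at the reactant end of the path, in electronic energy at ωB97M-V/def2-TZVP//B3LYP-D3(BJ)/def2-SVP in the gas phase.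

Beyond the transition state, the atoms to look at are again C1 and C4, and with them C2 and B5. 99% of the way along the stretch of the path in which the bonds change, the electronic energy at B3LYP-D3(BJ)/def2-SVP in the gas phase lies 11.0 kcal/mol below the minimum at the reactant end of the path; C1-C4 measures 1.59 Å (bond order 0.94), C2-B5 measures 2.53 Å (0.06).

The path goes on beyond the point at 99% of that stretch: the energy there is still 10.1 kcal/mol above the minimum at the product end of the path. The step has a reaction energy that comes to -21.1 kcal/mol between the minima at the two ends of the path, in electronic energy at B3LYP-D3(BJ)/def2-SVP in the gas phase.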